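`N#CC[C:5](CC#N)=[S+:8][O-:6].FC(F)(F)C[C:1]#[CH:7]`

You have two bonds to make in this step, C5-C1 and O6-C7, and you can find both in the reaction as drawn: `N#CC[C:5](CC#N)=[S+:8][O-:6].FC(F)(F)C[C:1]#[CH:7]>>N#CC[C:5]1(CC#N)[S:8][O:6][CH:7]=[C:1]1CC(F)(F)F`. As drawn, from left to right, this step is a 1,3-dipolar cycloaddition of a sulfine (a thiocarbonyl oxide) to an alkyne.

Start on the left. What is `N#CC[C:5](CC#N)=[S+:8][O-:6]`? It is the sulfine: C5 is double-bonded to S8, and S8 is singly bonded to O6. S8 carries a formal plus charge and O6 a formal minus charge. C5 bears two cyanomethyl groups, each a methylene carbon with a cyano group at its end. And the partner, `[CH:7]#[C:1]CC(F)(F)F`? It is a terminal alkyne, with C1 triple-bonded to C7. C7 bears a hydrogen, and C1 bears a trifluoroethyl group, a methylene carbon joined to a trifluoromethyl group.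

Now the right side. What do you get in `N#CC[C:5]1(CC#N)[S:8][O:6][CH:7]=[C:1]1CC(F)(F)F`? You get one molecule, with a ring of five atoms. Which end of the sulfine meets which end of the alkyne? C5 takes the substituted alkyne carbon C1 in the new bond C5-C1, and O6 takes the terminal carbon C7 in the new bond O6-C7. C5-S8 drops to a single bond, and C1-C7 drops to a double bond. What has become of the formal charges on S8 and O6? The product side has none. C5 now carries four single bonds.

Throughout this class two molecules become one; geometries, harmonic frequencies and energies are all computed at B3LYP-D3(BJ)/def2-SVP in the gas phase; each reaction energy is the difference between the separate, relaxed molecules of the two sides: what the product side has, less what the reactant side has. This step has an electronic reaction energy of -66.3 kcal/mol; with zero-point energy it stands at -62.0 kcal/mol: a correction of +4.3 kcal/mol. Every vibration keeps some energy even at absolute zero, its zero-point energy; one molecule made from two has more vibrations than the two had together. Over all 22,029 computed steps in which two molecules become one, whatever their class, none larger than 28 non-hydrogen atoms, around a median of +4.5 kcal/mol, four in five of the corrections lie from +3.4 kcal/mol to +5.6 kcal/mol; so a step of no known class is estimated by its electronic reaction energy plus 4.5 kcal/mol, with 1.1 kcal/mol as the margin. That margin comes from the classes counted, most of them cycloadditions, and holds less often outside them. For the 679 steps counted in this class alone the correction has a median of +4.3 kcal/mol and spans +3.8 kcal/mol to +4.8 kcal/mol in four cases of five; the step told here stands inside that range. The reaction energy with zero-point energy of a further step of this class is estimated by its electronic reaction energy plus 4.3 kcal/mol, the margin being 0.5 kcal/mol, that range's farthest reach from its median; neither margin says how accurate a reaction energy is at this level: each measures the spread of the correction. On this step the coarser rule gives -61.8 kcal/mol against -62.0 kcal/mol computed: 0.2 kcal/mol apart, inside the coarser rule's margin of 1.1 kcal/mol. With the class's median, -66.3 kcal/mol plus 4.3 kcal/mol, the estimate for this step, -62.0 kcal/mol, meets the computed value to the tenth; of the two the class's rule lands nearer. A basis as small as def2-SVP describes oxidised sulfur poorly. On the same geometries the more reliable ωB97M-V/def2-TZVP gives this step an electronic reaction energy of -53.5 kcal/mol.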